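`O=[c:9]1[o:2][c:4](-c2ccc(-c3cc(F)cc(F)c3)o2)[n:8][s:7]1>>O=[C:9]=[O:2].Fc1cc(F)cc(-c2ccc([C:4]#[N+:8][S-:7])o2)c1`

`O=[c:9]1[o:2][c:4](-c2ccc(-c3ccc(F)cc3)o2)[n:8][s:7]1>>O=[C:9]=[O:2].Fc1ccc(-c2ccc([C:4]#[N+:8][S-:7])o2)cc1`

The two reactions drawn here belong to one class: read from left to right, each is a loss of carbon dioxide from a 1,3,4-oxathiazol-2-one to a nitrile sulfide.

The single change between the two structures lies on the outer phenyl ring: the 3,5-difluorophenyl member carries two fluorine atoms there, at the two meta positions, and the 4-fluorophenyl member carries one, at the para position. Everything else in the two drawings is identical. Each reactant holds a five-membered heterocycle, the oxathiazolone ring, joined through one ring carbon to a furan. The ring runs C9, O2, C4, N8, S7 and back to C9. C9 is the carbonyl carbon, with an exocyclic oxygen, and it is bonded to both O2 and S7. C4 bears the furan at a carbon next to the furan oxygen; the phenyl ring sits on the furan carbon at the other side of that oxygen. In both members two ring bonds break, C4-O2 and S7-C9, and no bond forms between atoms that were apart. The nitrogen-sulfur bond stays. C9-O2 rises to a double bond, and C4-N8 is drawn as a triple bond on the product side. The changed group stands further off: the whole furan ring lies between the phenyl ring and C4, and no fluorine sits on a reacting atom or next to one. The products are carbon dioxide, which holds C9, O2 and the exocyclic oxygen, and a nitrile sulfide that keeps the furan and its phenyl ring; in it C4 is linked to N8, which bears a formal positive charge, and N8 to the terminal S7, which bears a formal negative charge.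

Either member's barrier starts from the reactant at its lowest located minimum; one set of geometries, from the gas phase, serves both media; at 1.0 kcal/mol or less a gap counts as too close to call; the numbers compared are electronic energies at B3LYP-D3(BJ)/def2-SVP. In the gas phase one finds a barrier of 35.4 kcal/mol for the 3,5-difluorophenyl member and of 35.0 kcal/mol for the 4-fluorophenyl member: the two lie 0.4 kcal/mol apart, too close to call. In a conductor-like polarizable continuum model of acetonitrile the barrier is 35.4 kcal/mol for the 3,5-difluorophenyl member and 34.1 kcal/mol for the 4-fluorophenyl member; between the two lies a gap of 1.3 kcal/mol, the 4-fluorophenyl member being the lower. Set against the gas phase, the conductor-like model of acetonitrile moves the 3,5-difluorophenyl member's barrier by 0.0 kcal/mol and the 4-fluorophenyl member's by -0.9 kcal/mol; the 4-fluorophenyl member's barrier less the 3,5-difluorophenyl member's makes a gap of -0.4 kcal/mol before the change and of -1.3 kcal/mol after, a move of 0.9 kcal/mol. Among 189 counted pairs that 157 reactions of the class form, barriers move by 1.1 kcal/mol in the median, gaps by 0.5 kcal/mol, each taken without its sign; in eight of ten pairs the gap moves by 1.3 kcal/mol at most; 73 of the pairs have a gap that is called in the gas phase: in the conductor-like model of acetonitrile the order is kept in 51 of these, turned round in none and too close to call in 22; this pair is one of those counted. Turning to a further pair of the class, the gap in the conductor-like model of acetonitrile is estimated as the gap in the gas phase, plus or minus 1.3 kcal/mol in eight cases of ten; the barriers themselves move at least twice as far: 1.1 kcal/mol in the median against 0.5 kcal/mol; what is counted is how the change of medium carries through a pair, not the error of the continuum model. Worked on this pair: a move of 0.9 kcal/mol, within the 1.3 kcal/mol that eight of ten keep; the order of the two is too close to call in the gas phase and called in the conductor-like model of acetonitrile, with the 4-fluorophenyl member the lower.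

How often such an estimate holds was counted on some computed cases of the class; for further cases it may hold less often.

With the geometries unchanged, a better level, ωB97M-V/def2-TZVP, gives gas-phase barriers of 43.9 kcal/mol for the 3,5-difluorophenyl member and 42.9 kcal/mol for the 4-fluorophenyl member.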